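`CO[C@@H:4]([CH2:3][CH:2]=[CH2:9])[CH:1]=[CH2:6]>>CO/[CH:4]=[CH:1]\[CH2:6][CH2:9][CH:2]=[CH2:3]`

`CC(C)[C@@H:4]([CH2:3][CH:2]=[CH2:9])[CH:1]=[CH2:6]>>CC(C)/[CH:4]=[CH:1]\[CH2:6][CH2:9][CH:2]=[CH2:3]`

Read from left to right, both reactions drawn here are of one class: each is a Cope rearrangement.

The two reactants differ at one position: C4 bears a methoxy group in the methoxy member and an isopropyl group in the isopropyl member. Each reactant is an open chain of six carbons, running C9, C2, C3, C4, C1, C6, with a double bond at each end, C9-C2 and C1-C6. In both reactions C9-C6 forms between the two chain ends and C3-C4 breaks. C9-C2 drops to a single bond and C1-C6 drops to a single bond; C2-C3 rises to a double bond and C4-C1 rises to a double bond. The changed group sits directly on an atom of the breaking bond, C4. Each product is again an open chain, with a vinyl group at one end and the changed group at the other, on the alkene carbon C4 and drawn cis to C6.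

The zero of both barriers is the reactant at its lowest located minimum; no lower barrier is named where the two lie within 1.0 kcal/mol; every barrier below is an electronic energy at B3LYP-D3(BJ)/def2-SVP; both media are asked on one set of geometries, optimised in the gas phase.

In the gas phase the barrier is 31.7 kcal/mol for the methoxy member and 32.3 kcal/mol for the isopropyl member: the two lie 0.6 kcal/mol apart, too close to call.

For the methoxy member the barrier in a conductor-like polarizable continuum model of acetonitrile is 31.1 kcal/mol, for the isopropyl member it is 32.4 kcal/mol; the methoxy member's is the lower by 1.3 kcal/mol.

Set against the gas phase, the conductor-like model of acetonitrile moves the methoxy member's barrier by -0.6 kcal/mol and the isopropyl member's by +0.1 kcal/mol; with its sign, as the isopropyl member's barrier less the methoxy member's, the gap reads +0.6 kcal/mol and then +1.3 kcal/mol: a move of 0.7 kcal/mol.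

Among 249 counted pairs that 192 reactions of the class form, a gap moves by 0.3 kcal/mol in the median where a barrier moves by 0.2 kcal/mol (sizes alone), and by 0.5 kcal/mol or less in eight pairs of ten; 150 of the pairs have a gap that is called in the gas phase: in the conductor-like model of acetonitrile the order is kept in 144 of these, turned round in none and too close to call in 6; the count holds this pair too.

For a further pair of this class, the gap in the conductor-like model of acetonitrile is usually found within 0.5 kcal/mol of the gap in the gas phase; a single barrier moves no further here than a gap: 0.2 kcal/mol in the median against 0.3 kcal/mol; what is counted is how the change of medium carries through a pair, not the error of the continuum model.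

Here the gap moves by 0.7 kcal/mol and so lies beyond the 0.5 kcal/mol that eight of ten keep; the order of the two is too close to call in the gas phase and called in the conductor-like model of acetonitrile, with the methoxy member the lower.

How often such an estimate holds was counted on some computed cases of the class; for further cases it may hold less often.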